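Let us start with the groups around the reacting atoms in `CCC[C:4](=[C:5]=[O:10])[C:7](C)=[O:9].C[C:1](C(F)(F)F)=[O:8]>>CCC[C:4]1=[C:7](C)[O:9][C@:1](C)(C(F)(F)F)[O:8][C:5]1=[O:10]`. In the first molecule, C4 carries a propyl chain and is double-bonded to C5, the ketene carbon, which ends in O10. C4 also carries an acetyl group, whose carbon C7 bears a methyl group and the carbonyl oxygen O9. In the partner, the carbonyl carbon C1 bears a methyl group and a trifluoromethyl group, and O8 is its oxygen.

Now we trace what must change. Two bonds form, O9-C1 and C5-O8. C7-C4 rises to a double bond. O9-C7 drops to a single bond, and so do C4-C5 and C1-O8. The product is a six-membered ring.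

As drawn, from left to right, this step is a [4+2] cycloaddition of an alpha-oxoketene with a carbonyl compound to a 1,3-dioxin-4-one.

How high is the saddle point of this step? And when a colleague asks for the barrier, which of the several numbers for that same saddle point do we write down? We keep the structure in front of us and change only the kind of energy, one entry at a time. First we fix our convention: barriers are counted from the separated molecules; unless something else is named they are given in electronic energy, in the gas phase, at ωB97M-V/def2-TZVP//B3LYP-D3(BJ)/def2-SVP.

The bare electronic energy comes first on the board, and the calculation gives a barrier of 5.1 kcal/mol in electronic energy above the separated molecules at ωB97M-V/def2-TZVP//B3LYP-D3(BJ)/def2-SVP in the gas phase. Our next entry is a barrier of 6.8 kcal/mol in electronic energy with zero-point energy above the separated molecules at ωB97M-V/def2-TZVP//B3LYP-D3(BJ)/def2-SVP in the gas phase. For enthalpy, we write a barrier of 5.9 kcal/mol in enthalpy above the separated molecules at ωB97M-V/def2-TZVP//B3LYP-D3(BJ)/def2-SVP in the gas phase.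

Then we come to the quantity that enters a rate constant. The free energy of activation is the free energy of the saddle point minus that of the starting molecules, each taken at a stated temperature and standard state.

For this step, the calculation has a barrier of 22.5 kcal/mol in free energy (harmonic, 1 atm) above the separated molecules at ωB97M-V/def2-TZVP//B3LYP-D3(BJ)/def2-SVP in the gas phase. At the level of the geometries, going from electronic energy to free energy (harmonic, 1 atm) at B3LYP-D3(BJ)/def2-SVP in the gas phase raises the barrier, counted from the separated molecules, by 17.4 kcal/mol.

Now we look at how the low modes are treated. Here the board gets a barrier of 22.1 kcal/mol in free energy (low modes after Grimme, 1 atm) above the separated molecules at ωB97M-V/def2-TZVP//B3LYP-D3(BJ)/def2-SVP in the gas phase.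

The standard state is the remaining choice, and we take it for each treatment in turn. The harmonic entry becomes a barrier of 20.6 kcal/mol in free energy (harmonic, 1 M) above the separated molecules at ωB97M-V/def2-TZVP//B3LYP-D3(BJ)/def2-SVP in the gas phase. The entry with the Grimme treatment is a barrier of 20.2 kcal/mol in free energy (low modes after Grimme, 1 M) above the separated molecules at ωB97M-V/def2-TZVP//B3LYP-D3(BJ)/def2-SVP in the gas phase.

Where does the step lead? The geometry level gives a reaction energy of -26.1 kcal/mol in electronic energy between the minima at the two ends of the path at B3LYP-D3(BJ)/def2-SVP in the gas phase. The composite level gives a reaction energy of -26.6 kcal/mol in electronic energy between the minima at the two ends of the path at ωB97M-V/def2-TZVP//B3LYP-D3(BJ)/def2-SVP in the gas phase.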